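Bonds to make and break, by atom label, so the labelled drawing goes at the top of the page: `Cc1ccc([C@H:9](C)[c:4]2[n:5][o:6][c:2](=O)[o:3]2)cc1>>Cc1ccc([C@H:9](C)[N:5]=[C:4]=[O:3])cc1.O=[C:2]=[O:6]`.

The step drawn here, read from left to right, is a loss of carbon dioxide from a dioxazolone to an isocyanate (the Lossen type).

C9-N5 forms. C9-C4, N5-O6 and C2-O3 break. That makes one new bond and three lost ones, and those four are the bonds to keep an eye on along the path. C4-O3 rises to a double bond. O6-C2 also rises to a double bond.

Now the molecules, one at a time. The reactant `Cc1ccc([C@H:9](C)[c:4]2[n:5][o:6][c:2](=O)[o:3]2)cc1` is a dioxazolone with one five-membered ring, which holds two carbons, one nitrogen and two oxygens. Walking round it gives C4, N5, O6, C2, O3, and then back to C4. N5 and O6 are bonded to each other, so the ring has a nitrogen-oxygen link. C2 stands between O6 and O3 and carries a carbonyl oxygen that has no label. C4 stands between O3 and N5, and its one substituent is C9.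

C9 is the carbon outside the ring that changes partners. It carries one hydrogen, one methyl group and a phenyl ring, and it is a stereocentre as drawn. That phenyl ring has a methyl group of its own, para to C9. None of the bonds from C9 to these three groups changes in the drawing. N5 bears no substituent in the reactant, and in the product it bears C9.

The two products divide the ring atoms between them. The isocyanate `Cc1ccc([C@H:9](C)[N:5]=[C:4]=[O:3])cc1` keeps C4, N5 and O3, in the chain C9, N5, C4, O3. The carbon dioxide `O=[C:2]=[O:6]` takes C2, O6 and the unlabelled oxygen. So C9 starts on a ring carbon and ends on nitrogen, while the ring opens and gives up a three-atom fragment.

Energies are electronic, at B3LYP-D3(BJ)/def2-SVP in the gas phase, counted from the minimum at the reactant end of the path; how far a bond has come means the share made of its change in Wiberg bond order between the path's two ends. This step's barrier is 35.9 kcal/mol and its reaction energy -46.4 kcal/mol. The saddle point has C9-N5 at 2.24 Å (bond order 0.12), C9-C4 at 1.59 Å (bond order 0.78), N5-O6 at 1.94 Å (bond order 0.35) and C2-O3 at 2.12 Å (bond order 0.20). 44%: so far, on the mean, the four forming and breaking bonds have come at the saddle point; over 65 steps of the class, computed alike, the median is 45%, and the middle eight tenths run from 44% to 46%: this step lies at the lower edge of that span, within a point of its end. Up to a reaction energy of -46.0 kcal/mol, their median, these steps make up the more downhill half, with saddle points at a median of 45%; the other half at 46%: within a point of each other: in this class the two halves do not part; this step is of the more downhill half. Taken class by class, 87 classes computed alike: the classes' saddle points lie at a median of 27% in the third with the most downhill median reaction energies (-107.9 kcal/mol to -31.5 kcal/mol), 39% in the middle third, 51% in the third at the uphill end (-9.5 kcal/mol to +39.7 kcal/mol); this step's class, at -46.0 kcal/mol, belongs to the first third; for related steps textbooks know this direction, the more downhill the earlier the saddle point, as the Hammond postulate. In this step's class the bonds have come within one point of the class's median in eight of ten or more of the steps: so much to allow for on a next step of the class.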